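Let us put on the board what the forecaster could see, and what it could not see. It had the two drawn structures, the list of bonds that change, and the question. It had no geometry, no energy and no bond order. The reactant is `C[C@@H:5]1O[C@@:9]1(O)[C@H:3](O)[CH:6]=O`. C5 and C9 sit with an oxygen in a three-membered ring. C9 carries a hydroxyl group and is joined to C3. C3 carries its own hydroxyl group and the aldehyde carbon C6. The product is `C[C@H:5](O/[C:9](O)=[CH:3]/O)[CH:6]=O`. Reading across, C5-C6 forms, C9-C5 breaks and C3-C6 breaks, and C9-C3 rises to a double bond. The aldehyde group changes its place, and the oxygen that was in the ring remains as the link between C5 and C9.

Now the reasoning from these drawings alone. The forecaster pictured a cyclic flow of electrons in which all changes would happen in one act. It reasoned that the two hydroxyl groups should help the new double bond, so that the cleavage of C3-C6 would cost less. It thought that the small ring should open readily and that its electrons would be available to bind C6. Against this, the forecaster judged that moving a carbon group through a small cyclic arrangement without any acid or base should be demanding. It expected a high barrier for that reason. For the geometry, the forecaster reasoned that bond making would trail cleavage, since the fragment left behind should be helped by its hydroxyl groups. It expected C3-C6 to be clearly stretched at the saddle point and C5-C6 to be somewhat longer still. With two partial bonds of like length, the forecaster concluded that the transition state would be central.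

We turn to the optimised saddle point, where the reacting atoms form a ring of four atoms. We take the new bond to begin with: the calculation finds a C5-C6 distance of 2.11 Å at the transition state, against a C5-C6 distance of 1.53 Å at the product end of the path. The blind forecast of 2.15 Å for C5-C6 at the transition state is 0.04 Å longer than the calculated value and counts as a hit. Next we look at the bond that holds the aldehyde carbon in the reactant. It starts with a C3-C6 distance of 1.54 Å at the reactant end of the path, and the saddle point has a C3-C6 distance of 1.57 Å at the transition state. On this bond, the forecast of 2.05 Å for C3-C6 is 0.48 Å longer than the calculated value. The ring bond comes third on our board, and here C3-C6 at the transition state, 1.57 Å, is shorter than C9-C5, 1.99 Å.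

How far has each bond come? A word on the bookkeeping: the charges are IAO charges and the bond orders are of Wiberg's kind, in the IAO basis, at B3LYP-D3(BJ)/def2-SVP. In these terms C9-C5 has made 73% of its change in bond order at the transition state, and C5-C6 has made 43% of its change in bond order. For the remaining bond, C3-C6 has made 8% of its change in bond order. As for the sequence, along the path C9-C5 changes before C3-C6, and along the path C3-C6 lags behind C5-C6. The forecaster's guess that bond making would trail cleavage therefore does not hold for C3-C6. The charges on the two ring carbons belong here as well. We see a charge of 0.06 e on C5 at the reactant end of the path and a charge of -0.08 e on C5 at the transition state. Its neighbour shows a charge of 0.38 e on C9 at the reactant end of the path and a charge of 0.53 e on C9 at the transition state. Over the whole set, on average the three forming and breaking bonds stand at 41% of their change in bond order. Where that places the saddle point along the path: the blind forecast that the transition state would be central holds: this is a central transition state.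

The height of the climb is left. Our convention for it: barriers are counted from the minimum at the reactant end of the path; unless something else is named they are given in electronic energy, in the gas phase, at ωB97M-V/def2-TZVP//B3LYP-D3(BJ)/def2-SVP. The two ends of the path are separated by a 2.4 kcal/mol reaction energy in electronic energy between the minima at the two ends of the path at ωB97M-V/def2-TZVP//B3LYP-D3(BJ)/def2-SVP in the gas phase. The geometry level itself yields a barrier of 49.6 kcal/mol in electronic energy above the minimum at the reactant end of the path at B3LYP-D3(BJ)/def2-SVP in the gas phase. A second functional on the same geometries gives a barrier of 53.2 kcal/mol in electronic energy above the minimum at the reactant end of the path at M06-2X/def2-TZVP//B3LYP-D3(BJ)/def2-SVP in the gas phase. At our reference we arrive at a barrier of 52.6 kcal/mol in electronic energy above the minimum at the reactant end of the path at ωB97M-V/def2-TZVP//B3LYP-D3(BJ)/def2-SVP in the gas phase. Set against that number, the blind forecast of 45.0 kcal/mol for the barrier in electronic energy above the minimum at the reactant end of the path at ωB97M-V/def2-TZVP//B3LYP-D3(BJ)/def2-SVP in the gas phase lies 7.6 kcal/mol under the calculated value.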